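`Cc1cc(C(=O)COc2ccc(F)cc2)c(OC[CH:7]=[CH2:9])[c:1]c1O`

A: What stands between C1 and C7 in this step: `Cc1cc(C(=O)COc2ccc(F)cc2)c(OC[CH:7]=[CH2:9])[c:1]c1O>>Cc1cc(C(=O)COc2ccc(F)cc2)c2[c:1](c1O)[C@@H:7]([CH2:9])CO2`?

B: Name the step from the drawing.

A: In kind, the step is a five-membered ring closure by an aryl radical on an allyl group.

B: Which bonds change?

A: C7-C1 forms and closes the ring through the ether oxygen and its methylene group. C9-C7 drops to a single bond. In the product C9 is a methylene radical attached to C7, outside the ring.

B: And the neighbours of the reacting atoms?

A: C1 is the ring carbon carrying the radical. On one side it has the carbon bearing the hydroxyl group, on the other the carbon bearing the allyl ether oxygen. C7 bears the methylene group of that ether, and C9 is the terminal carbon of the allyl group. Elsewhere on the ring sit the methyl group and the ketone side chain with its fluorophenoxy group.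

B: Then two open questions. How close must C7 come to C1 in the transition structure, and how much has C9-C7 stretched there?

A: The calculation finds C7-C1 of length 2.33 Å in the transition structure, beside C9-C7 measuring 1.34 Å in the transition state.

B: What are the lengths on either side?

A: The optimised structures have C9-C7 of length 1.32 Å in the path's first minimum, C9-C7 measuring 1.48 Å at the product end of the path and C7-C1 measuring 1.51 Å in the path's last minimum.

B: Now the question we opened with: how large is the barrier, and where does the step finish?

A: Throughout, counting starts at the minimum at the start of the path, in gas-phase electronic energy. Both geometries and energies were produced by the neural network potential OrbMol v2. For this ring closure the computation finds a barrier that comes to 1.0 kcal/mol. The step closes with a reaction energy that comes to -37.0 kcal/mol from one end of the path to the other. The path started from a single initial conformer. The potential imitates ωB97M-V in def2-TZVPD.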